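The forecaster could see the two reacting structures and the bonds that change. It could see no number of the calculation. OrbMol v2, a neural network potential, gave the numbers.

The step as drawn is `COc1ccc(C(=O)Cc2cc3c([c:9]([O-:7])c2)C(=O)CC(C)(C)O3)cc1.C[CH2:8][Br:1]>>COc1ccc(C(=O)Cc2cc3c([c:9]([O:7][CH2:8]C)c2)C(=O)CC(C)(C)O3)cc1.[Br-:1]`.

The reaction is a displacement of halide from an alkyl halide by an aryloxide.

In the substrate, O7 bears the negative charge and is bonded to the ring carbon C9. In the bromoethane, the methylene carbon C8 bears Br1. O7-C8 forms and C8-Br1 breaks.

What barrier should this step have? The forecaster reasoned that the charge on O7 would spread into the ring and into the ring ketone. It thought this would make O7 a weaker base than an ordinary phenoxide. The forecaster argued that the barrier would have to pay for lost contacts between the ethyl hydrogens and the charged oxygen region. It reasoned that localising charge back on O7 would cost energy as well. The methyl group on C8 should add a further penalty. The forecaster judged these costs together and named a figure for the barrier.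

What lengths should the two changing bonds have at the saddle point? The forecaster assumed that bromide would be a good leaving group and that the step would release energy. It inferred a transition state between early and central. It expected C8-Br1 to be stretched beyond its length in the reactant. The forecaster expected O7-C8 to stay long against its length in the product. It thought the weak, delocalised nucleophile would make this forming bond slightly tighter.

How high is the barrier in the calculation? The measure is electronic energy in the gas phase, the zero the complex of the two partners, save where noted. The computed result is a 14.2 kcal/mol barrier. Only one starting conformer was followed. The blind forecast of 19.0 kcal/mol for the barrier was 4.8 kcal/mol too high.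

What do the bonds look like at the saddle point? Wiberg bond orders and charges come from GFN2-xTB. The optimised structure carries an O7-C8 bond order of 0.28 at the transition state, a C8-Br1 bond order of 0.52 and a C9-O7 bond order of 1.39.

And the lengths? For the bond to bromine, the calculation has a C8-Br1 distance of 1.99 Å at the reactant end of the path and a C8-Br1 distance of 2.47 Å at the transition state. The forecast of 2.36 Å for C8-Br1 was 0.11 Å too short, which counts as a hit.

For the bond to oxygen, the computed structures show an O7-C8 distance of 1.44 Å at the product end of the path and an O7-C8 distance of 2.09 Å at the transition state. The forecast of 2.02 Å for O7-C8 was 0.07 Å too short, which counts as a hit. The potential mimics ωB97M-V/def2-TZVPD.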